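`N#CC/[CH:6]=[S+:5]/[O-:3].FC(F)(F)[C:9]#[CH:2]`

When we exchange the one group on C9, what at the transition state goes along with the barrier? Let us put both reactions on the board. The trifluoromethyl member is `N#CC/[CH:6]=[S+:5]/[O-:3].FC(F)(F)[C:9]#[CH:2]>>N#CC[C@H:6]1[S:5][O:3][C:9](C(F)(F)F)=[CH:2]1`, and the (methoxycarbonyl)methyl member is `N#CC/[CH:6]=[S+:5]/[O-:3].COC(=O)C[C:9]#[CH:2]>>COC(=O)C[C:9]1=[CH:2][C@@H:6](CC#N)[S:5][O:3]1`. Both start from the same molecule, `N#CC/[CH:6]=[S+:5]/[O-:3]`, with C6 doubly bonded to S5 and O3 attached to S5. Each partner is a terminal alkyne, with C2 at the hydrogen-bearing end and C9 at the substituted end. Two bonds form, C6-C2 and O3-C9. As drawn, C6-S5 drops to a single bond, C2-C9 drops from a triple to a double bond, and the product is a ring of five atoms holding C6, C2, C9, O3 and S5.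

Now the change itself. The varied group stands directly on C9, and C9 is one end of the new bond O3-C9. In one member, three fluorines sit on the carbon attached to C9. In the other, a methylene stands between C9 and the ester group. What does this do to the barrier? How long is each new bond at the transition state? Unless something else is named, barriers are counted from the separated molecules and given in electronic energy, in the gas phase, at ωB97M-V/def2-TZVP//B3LYP-D3(BJ)/def2-SVP. In the calculation, going from the (methoxycarbonyl)methyl member to the trifluoromethyl member raises the barrier in electronic energy above the separated molecules at ωB97M-V/def2-TZVP//B3LYP-D3(BJ)/def2-SVP in the gas phase by 1.3 kcal/mol, from 17.3 kcal/mol to 18.6 kcal/mol.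

We turn to the two transition states, where the reacting atoms form a ring of five atoms in each member. The charges are IAO charges and the bond orders are of Wiberg's kind, in the IAO basis, at B3LYP-D3(BJ)/def2-SVP. As for the place of these saddle points on the path, the transition state is early in both members. The bond at the varied position is the one to ask about next. In the optimised structures, O3-C9 at the transition state of the (methoxycarbonyl)methyl member, 2.28 Å, is longer than that bond at the transition state of the trifluoromethyl member, 2.14 Å. Then we look at the other new bond, where C6-C2 at the transition state of the (methoxycarbonyl)methyl member, 2.15 Å, is shorter than that bond at the transition state of the trifluoromethyl member, 2.24 Å. Where does the step end? The reaction energy in electronic energy between the separate, relaxed molecules of the two sides at ωB97M-V/def2-TZVP//B3LYP-D3(BJ)/def2-SVP in the gas phase for the (methoxycarbonyl)methyl member, -58.9 kcal/mol, and that for the trifluoromethyl member, -59.4 kcal/mol, are about the same.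

Back to the transition states, and to the charges on the reacting atoms. At the varied position, the charge on C9 at the transition state of the trifluoromethyl member, -0.02 e, is more negative than that at the transition state of the (methoxycarbonyl)methyl member, 0.07 e. At the terminal alkyne carbon, the charge on C2 at the transition state of the trifluoromethyl member, -0.20 e, is more positive than that at the transition state of the (methoxycarbonyl)methyl member, -0.24 e. Across the forming ring, the charge on C6 at the transition state of the (methoxycarbonyl)methyl member, -0.27 e, and that at the transition state of the trifluoromethyl member, -0.28 e, are about the same. That leaves the oxygen, where the charge on O3 at the transition state of the trifluoromethyl member, -0.67 e, is more positive than that at the transition state of the (methoxycarbonyl)methyl member, -0.73 e. Does the charge on O3 go along with the barrier in this pair?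

In this pair the lower barrier in electronic energy above the separated molecules at ωB97M-V/def2-TZVP//B3LYP-D3(BJ)/def2-SVP in the gas phase goes with the more negative charge on O3 at the transition state.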